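`[CH3:7][OH:8].C[C:5](C)=[N:9]c1ccc(Br)cc1`

Let us stand at the board and read the two molecules as drawn. On the left, C7 carries O8, O8 carries H8, and H7 is one of the hydrogens on C7. On the right, C5 bears two methyl groups and is double-bonded to N9, and N9 carries a ring of six carbons with a bromine atom on it. Written out with its labels, the step is `[CH3:7][OH:8].C[C:5](C)=[N:9]c1ccc(Br)cc1>>[CH2:7]=[O:8].C[CH:5](C)[NH:9]c1ccc(Br)cc1`. As drawn, from left to right, this step is an uncatalysed transfer of two hydrogens from an alcohol to an imine.

What do we read off? H7 leaves C7 for C5, and H8 leaves O8 for N9. Two bonds form, H7-C5 and H8-N9. Two bonds break, H7-C7 and O8-H8. C7-O8 rises to a double bond, and C5-N9 drops to a single bond. On the right of the arrow, C7 and O8 stand as a molecule of their own, C5 holds the former H7 beside its two methyl groups, and N9 holds the former H8 beside the ring. The methyl groups and the ring keep all their drawn bonds.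

Two conventions for the board: energies are given in electronic energy at B3LYP-D3(BJ)/def2-SVP in the gas phase, unless something else is named, and a barrier is counted from the complex of the two partners, and by bond order is meant the Wiberg bond order in the IAO basis.

We keep our eyes on H8 and H7, the two atoms that change partners. Where do H8 and H7 stand on the way up? In the calculation, at 26% of the stretch of the path in which the bonds change the electronic energy at B3LYP-D3(BJ)/def2-SVP in the gas phase is 25.9 kcal/mol above the complex of the two partners, with H7-C5 at 1.71 Å (bond order 0.14), H8-N9 at 1.31 Å (0.39), H7-C7 at 1.15 Å (0.81), O8-H8 at 1.19 Å (0.50).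

Where does the transition state lie? The transition state comes at 39% of the stretch of the path in which the bonds change, and judged by how far the bond changes have come, the transition state is central.

Take H8 with its two bonds: O8-H8 and H8-N9 are about equally far along at the transition state. Take H7 with its two bonds: at the transition state, H7-C7 and H7-C5 are about equally far along. Across the two hydrogens, at the transition state, H8-N9 is further along than H7-C5.

How high does the transition state stand? The calculation gives a barrier of 31.7 kcal/mol in electronic energy above the complex of the two partners at B3LYP-D3(BJ)/def2-SVP in the gas phase. Beside it stands a barrier of 38.3 kcal/mol in electronic energy above the complex of the two partners at ωB97M-V/def2-TZVP//B3LYP-D3(BJ)/def2-SVP in the gas phase.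

The path runs in one stage.

Where do H7 and H8 stand past the transition state? On the computed path, at 97% of the stretch of the path in which the bonds change the electronic energy at B3LYP-D3(BJ)/def2-SVP in the gas phase is 13.7 kcal/mol above the complex of the two partners, with H7-C5 at 1.12 Å (bond order 0.85), H8-N9 at 1.02 Å (0.87), H7-C7 at 1.88 Å (0.07), O8-H8 at 1.95 Å (0.04). At 97% of that stretch the path is not yet at its end: the energy there lies 5.9 kcal/mol above the minimum at the product end of the path. The step has a 7.8 kcal/mol reaction energy in electronic energy between the minima at the two ends of the path at B3LYP-D3(BJ)/def2-SVP in the gas phase.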